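Student: How does the formyl group in `C=[C:6]=[CH:2][C:7](O)(O)[CH:9]=O` get from C7 over to C6, and what does the trip cost?

Start with what the drawing tells you. In `C=[C:6]=[CH:2][C:7](O)(O)[CH:9]=O` the carbon C7 carries two hydroxyl groups, the formyl carbon C9 and the allene end C2. C2 is doubly bonded to C6, the middle carbon of the allene, and C6 holds a second double bond to a terminal methylene group. In the product `C=[C:6]([CH:9]=O)[CH:2]=[C:7](O)O` the formyl group sits on C6. So C7-C9 breaks and C6-C9 forms. C6-C2 drops to a single bond, and C7-C2 rises to a double bond. The reacting atoms C6, C2, C7 and C9 make a ring of four atoms at the transition state.

What would one say from the structures alone? A forecaster who saw no number reasoned that only these bonds change, so the path should be a single concerted shift with no intermediate. It reasoned that the two hydroxyl groups on C7 would ease the stretching of C7-C9, so that C9 should leave C7 ahead of its capture by C6. The forecaster expected the reaction to run toward a conjugated product, and it guessed a central transition state. The forecaster thought that overlap of the migrating carbon with both ends would be poor in so small a ring, and that this should cost energy. It expected the hydroxyl groups and the driving force to take some of that cost away again.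

Now walk the path. Two conventions come along: barriers are counted from the minimum at the reactant end of the path; unless something else is named they are given in electronic energy, in the gas phase, at B3LYP-D3(BJ)/def2-SVP; and the charges are IAO charges and the bond orders are of Wiberg's kind, in the IAO basis.

Look at the two bonds of C9 near the start of the stretch: at 1% of the stretch of the path in which the bonds change the electronic energy at B3LYP-D3(BJ)/def2-SVP in the gas phase is 19.1 kcal/mol above the minimum at the reactant end of the path, with C6-C9 at 2.38 Å (bond order 0.07), C7-C9 at 1.56 Å (0.88).

Where is the top? In the calculation, the transition state comes at 39% of the stretch of the path in which the bonds change. The climb to it is a barrier in electronic energy above the minimum at the reactant end of the path at B3LYP-D3(BJ)/def2-SVP in the gas phase that comes to 52.6 kcal/mol. A single-point check on the same geometry has a barrier in electronic energy above the minimum at the reactant end of the path at ωB97M-V/def2-TZVP//B3LYP-D3(BJ)/def2-SVP in the gas phase that comes to 55.1 kcal/mol. As for the height, the blind forecast of 34.0 kcal/mol for the barrier in electronic energy above the minimum at the reactant end of the path at B3LYP-D3(BJ)/def2-SVP in the gas phase was 18.6 kcal/mol too low. The blind forecast that the transition state would be central holds: judged by how far the bond changes have come, the transition state is central.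

Do the two bonds of C9 change one after the other? The midpoints of the two changes are what to look at: C6-C9 is half changed at 39% of the stretch of the path in which the bonds change, and C7-C9 is half changed at 42% of that stretch. On the sequence, the blind forecast that C7-C9 would change before C6-C9 along the path stays open: the calculation does not settle it.

Next look at the same two bonds on the product side of the top, where the formyl carbon stands with its new partner: at 75% of the stretch of the path in which the bonds change the electronic energy at B3LYP-D3(BJ)/def2-SVP in the gas phase is 23.2 kcal/mol above the minimum at the reactant end of the path, with C6-C9 at 1.53 Å (bond order 0.93), C7-C9 at 2.28 Å (0.10).

That leaves the form of the whole path. The blind forecast that the path would run in one stage holds: the path runs in one stage.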